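What happens to the barrier of this ring closure if the bromine on the diene is swapped for a trifluoromethyl group?

Good question, so let us begin with the drawing. The bromo member is `Br[C:4]([CH:2]=[CH2:1])=[CH2:5].Fc1c(F)c(F)c(C[CH:3]=[O:6])c(F)c1F>>Fc1c(F)c(F)c(C[C@H:3]2[CH2:1][CH:2]=[C:4](Br)[CH2:5][O:6]2)c(F)c1F`. Its diene is `[CH2:1]=[CH:2][C:4](=[CH2:5])Br`, with bromine on C4, and its aldehyde is `[O:6]=[CH:3]Cc1c(F)c(F)c(F)c(F)c1F`, where C3 carries a methylene with a pentafluorophenyl group. The trifluoromethyl member has the diene `[CH2:1]=[CH:2][C:4](=[CH2:5])C(F)(F)F` and the same aldehyde. The changed group sits on C4. C4 forms no new bond, but it stands next to C5, which does. Two bonds form, C1-C3 and C5-O6, and they close a six-membered ring. C2-C4 rises to a double bond, while C1-C2, C4-C5 and C3-O6 each drop to a single bond.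

The forecaster reasoned that the diene would supply electrons to the carbonyl. The forecaster expected the trifluoromethyl group to pull density out of the diene and give nothing back. It reasoned that bromine would pull too but, mistakenly, that its lone pairs would enrich C1, when from C4 they donate by resonance to C5 instead. C1 was thought to be the carbon that must attack C3. The forecaster concluded that the bromo member would have the lower barrier, and it guessed a size for the gap.

For the calculation, unless something else is named, barriers are counted from the separated molecules and given in electronic energy, in the gas phase, at ωB97M-V/def2-TZVP//B3LYP-D3(BJ)/def2-SVP. On the order of the two barriers, the blind forecast that the bromo member would have the lower barrier does not hold: the barrier in electronic energy above the separated molecules at ωB97M-V/def2-TZVP//B3LYP-D3(BJ)/def2-SVP in the gas phase for the bromo member, 27.8 kcal/mol, is higher than that for the trifluoromethyl member, 25.2 kcal/mol. The gap itself: the blind forecast of 2.5 kcal/mol for the gap by which the bromo member would lie below the other, both barriers taken in electronic energy above the separated molecules at ωB97M-V/def2-TZVP//B3LYP-D3(BJ)/def2-SVP in the gas phase, came out 5.1 kcal/mol too large. Going from the bromo member to the trifluoromethyl member, the barrier in electronic energy above the separated molecules at ωB97M-V/def2-TZVP//B3LYP-D3(BJ)/def2-SVP in the gas phase of the trifluoromethyl member lies 2.6 kcal/mol below that of the bromo member.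

Now look at each transition state. The bromo member's is exo with the reacting atoms in a ring of six atoms, and the trifluoromethyl member's is exo with a ring of six atoms. Charges are IAO charges and bond orders are Wiberg bond orders in the IAO basis, at B3LYP-D3(BJ)/def2-SVP. Ask about C5-O6 next, with C5 beside the changed group, and then about C1-C3 at the other end of the diene. How far has each bond come, and what charges sit on C1, C5, C3 and O6? The two members are about the same in the share of its change in bond order that C1-C3 has made, the share of its change in bond order that C5-O6 has made, the charge on C1, the charge on C5, the charge on C3 and the charge on O6, all at the transition state. As for the position along the path, the transition state is central in both members.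

Where the step ends, the reaction energy in electronic energy between the separate, relaxed molecules of the two sides at ωB97M-V/def2-TZVP//B3LYP-D3(BJ)/def2-SVP in the gas phase for the bromo member, -30.0 kcal/mol, is higher than that for the trifluoromethyl member, -31.3 kcal/mol. A second pair of barriers remains: the barrier in electronic energy above the separated molecules at B3LYP-D3(BJ)/def2-SVP in the gas phase for the trifluoromethyl member, 20.1 kcal/mol, is lower than that for the bromo member, 22.3 kcal/mol.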